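Look at the two molecules with me, and start with what sits on the reacting atoms. The first is `Cl[c:1]1o[cH:3][cH:9][cH:8]1`, a ring of five atoms with one oxygen in it. C1 carries the chlorine and is bonded to the ring oxygen; C3, on the other side of that oxygen, carries a hydrogen; C8 and C9 join them at the back. The second molecule is `O=C/[CH:4]=[CH:2]/C(F)(F)F`. Its double bond runs from C4 to C2. What hangs on each end? C4 holds the aldehyde group, C2 holds the trifluoromethyl group.

Now read the product, `O=C[C@@H:4]1[C@@H:3]2O[C@@:1](Cl)([CH:8]=[CH:9]2)[C@H:2]1C(F)(F)F`. Two bonds form: C1-C2 is a new bond, and C3-C4 is a new bond. C8-C9 rises to a double bond. C1-C8 drops to a single bond, C9-C3 drops to a single bond, and C2-C4 drops to a single bond. You can see which end met which: the carbon with the chlorine is now joined to the carbon with the trifluoromethyl group, and the oxygen has become a bridge between C1 and C3.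

What does the saddle point look like? The reacting atoms form a ring of six atoms there, the arrangement is exo, and the aldehyde partner is s-cis. The saddle point and the minima on both sides were optimised at B3LYP-D3(BJ)/def2-SVP in the gas phase; each other level is a single point on those structures.

That leaves you with questions the drawing cannot answer. How high is the barrier? How does its value differ between these levels? What does the reaction energy come to at each of them?

One convention before any value: energies are given in electronic energy at B3LYP-D3(BJ)/def2-SVP in the gas phase, unless something else is named, and a barrier is counted from the separated molecules.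

Barriers come before anything else, and for this saddle point, keeping the structures of the saddle point and of the minima on both sides as B3LYP-D3(BJ)/def2-SVP gave them, the barrier in electronic energy above the separated molecules in the gas phase is 11.5 kcal/mol at B3LYP-D3(BJ)/def2-SVP, 11.1 kcal/mol at B3LYP-D3(BJ)/6-31G(d) and 13.0 kcal/mol at PBE0-D3(BJ)/def2-TZVP.

Then the reaction energies, in the same order of levels. For the geometry's own level the calculation finds a reaction energy of -13.1 kcal/mol in electronic energy between the separate, relaxed molecules of the two sides at B3LYP-D3(BJ)/def2-SVP in the gas phase. The next single point yields a reaction energy of -14.7 kcal/mol in electronic energy between the separate, relaxed molecules of the two sides at B3LYP-D3(BJ)/6-31G(d)//B3LYP-D3(BJ)/def2-SVP in the gas phase. The third comes out as a reaction energy of -16.1 kcal/mol in electronic energy between the separate, relaxed molecules of the two sides at PBE0-D3(BJ)/def2-TZVP//B3LYP-D3(BJ)/def2-SVP in the gas phase.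

And the shifts of the barrier against the geometry's own level? Taking the same basis-set change as above, going from B3LYP-D3(BJ)/def2-SVP to B3LYP-D3(BJ)/6-31G(d)//B3LYP-D3(BJ)/def2-SVP, in electronic energy in the gas phase, moves the barrier, counted from the separated molecules, by 0.4 kcal/mol, which counts as about the same. For the remaining level, going from B3LYP-D3(BJ)/def2-SVP to PBE0-D3(BJ)/def2-TZVP//B3LYP-D3(BJ)/def2-SVP, in electronic energy in the gas phase, raises the barrier, counted from the separated molecules, by 1.5 kcal/mol.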